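In `N1(C[CH:9]=[CH2:2])CCN(C(c2cnccc2Oc2cc(Cl)ccc2Cl)=O)c2ccccc21.c1cc([C:6]#[N+:3][O-:7])ccc1F>>c1ncc(C(N2c3c(cccc3)N(CC2)C[C@H:9]2[CH2:2][C:6](c3ccc(cc3)F)=[N:3][O:7]2)=O)c(c1)Oc1c(Cl)ccc(c1)Cl`, C2 of the substrate is an unsubstituted methylene end, and C9 carries one hydrogen and a methylene group. That methylene group joins the alkene to a ring nitrogen, which is also bonded to a fused benzene ring. The other nitrogen of that ring carries the amide carbonyl, with its pyridine ring and dichlorophenoxy group. In the fluorophenyl nitrile oxide, C6 bears the para-fluorophenyl ring and is triple-bonded to N3, which has a formal positive charge, while O7 has a formal negative charge.

This is a cycloaddition of a nitrile oxide to a terminal alkene.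

Two bonds form: C2-C6 and C9-O7. The product carries a new five-membered ring. C2-C9 drops to a single bond, and C6-N3 is drawn triple in the reactant and double in the product.

The forecaster had the drawings, the bonds that change, the method and what was asked, and no number. From these structures one would expect both forming bonds to be long in an early transition state. The forecaster reasoned that the carbon-carbon contact should be the tighter one because C2 is unhindered and the dipole carbon must bend away from linearity. It expected the oxygen end to sit at a longer separation. The forecaster reasoned that the main cost of the barrier should be bending the nitrile oxide and partly losing its conjugation. It argued that the aromatic rings of the large substrate should contact the incoming aryl nitrile oxide through dispersion. It expected this attraction to bring the barrier below that of a small alkene.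

Energies and structures were obtained with a neural network potential named OrbMol v2. The potential imitates ωB97M-V with def2-TZVPD. Energies and geometries both carry a correction from a small network taught on similar steps at the potential's target DFT level. The zero is the separated molecules, with gas-phase electronic energy. GFN2-xTB supplied charges and Wiberg bond orders.

How far apart are the reacting atoms at the transition state? The optimised structure has 2.18 Å for C2-C6 and 2.31 Å for C9-O7 at the transition state. For the carbon-carbon contact, the forecast of 2.25 Å for C2-C6 turned out 0.07 Å too long. The guess of 2.42 Å for C9-O7 proved 0.11 Å too long. Set beside these stand a C2-C6 distance of 1.50 Å at the path's end and a C9-O7 distance of 1.45 Å in the path's last minimum.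

How much bonding do the new contacts carry? The saddle point shows C2-C6 with a bond order of 0.26 at the saddle point and C9-O7 with a bond order of 0.17. Beside these, the calculation places C2-C9 with a bond order of 1.70, C6-N3 with a bond order of 2.06 and N3-O7 with a bond order of 1.38.

Which partner gives up charge? The substrate has given up electron density at the saddle point, while the fluorophenyl nitrile oxide has taken up electron density at the saddle point.

How high does this saddle point stand? The computed answer is a 9.6 kcal/mol barrier. The blind guess of 9.0 kcal/mol for the barrier proved 0.6 kcal/mol too low. The balance of the step is an energy of reaction of -53.4 kcal/mol between the separate, relaxed molecules of both sides. A single initial conformer stands behind the barrier.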